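Read off the structures of `CO[C+]([CH:2]=[CH2:4])[C:8](F)=[CH2:1]>>COC1=[C:8](F)[CH2:1][CH2:4][CH+:2]1`, a fluorine sits on C8 and a methoxy group sits on the carbon between C8 and C2. The reactant `[CH2:4]=[CH:2][C+](OC)[C:8](=[CH2:1])F` is a cation built on an open chain of five carbons. At the two termini of that chain stand C1 and C4, each a methylene end with two hydrogens and no other group. Next to C1 stands C8, which carries the fluorine and no hydrogen. Next to C4 stands C2, which carries one hydrogen. The middle carbon of the chain carries the methoxy group and, as drawn, the formal positive charge. The two arms of the chain differ: the arm of C8 and C1 bears the fluorine, and the arm of C2 and C4 bears only hydrogens. The product `COC1=C(F)CC[CH+]1` is again a cation, now with a five-membered ring.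

The step drawn here, read from left to right, is a 4 pi electrocyclic ring closure of a pentadienyl cation.

One bond forms in this step: C4-C1, which joins the two methylene ends and closes the ring. C4-C2 drops to a single bond. C8-C1 drops to a single bond. The ring of the product holds C1, C4, C2, the carbon with the methoxy group, and C8, in that order around the ring. Its one double bond lies between C8 and the carbon with the methoxy group, and the fluorine and the methoxy group therefore stand on the two ends of that double bond. The formal positive charge is drawn on C2, which still has its one hydrogen and is bonded to the carbon with the methoxy group. C1 and C4 are the two methylene groups of the ring, bonded to each other. The fluorine stays on C8 and the methoxy group stays on its carbon throughout the drawing. The structures fix the two ends of the step, and the path between them comes from the calculation.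

Counted from the minimum at the reactant end of the path, the energies are electronic, at B3LYP-D3(BJ)/def2-SVP in the gas phase; how far a bond has come is measured by the share made of its change in Wiberg bond order from end to end of the path. This step's barrier is 17.5 kcal/mol and its reaction energy -10.8 kcal/mol. At the saddle point C4-C1 measures 2.17 Å (bond order 0.41). The forming bond has come 39% of its way at the saddle point; the 55 steps of its class computed alike show a median of 29%, eight of ten between 20% and 44%: this step lies inside that span. Cut in two at their median reaction energy, -19.9 kcal/mol, these steps part so: the more downhill half has its saddle points at a median of 26%, the other half at 40%: in this class the bonds have come less far at the saddle points of the more downhill steps; this step is of the less downhill half. Three classes, computed alike and ordered by their median reaction energies, each with that median and, behind it, the median of how far the bonds have come at its saddle points: 32 steps of the kind an uncatalysed four-centre hydrosilylation of a carbonyl group: -36.1 kcal/mol, 42%; this step's own class, 55 steps: -19.9 kcal/mol, 29%; 697 steps of the kind an electrocyclic ring opening of a cyclobutenone to a vinylketene: -1.1 kcal/mol, 59%. Eight of ten or more of the steps of this step's class keep within 15 points of its median; allow for as much on a next step of the class; less far the more downhill that next step is.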